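On seeing `CC([CH:2]=[O:6])[NH:1][NH2:7]>>[H]/[N:7]=[N:1]/C(C)[CH2:2][OH:6]` the forecaster thought of one molecule that would hand two hydrogens from its hydrazine unit to its aldehyde group. What can be read off the drawing is plain enough. H1 sits on N1 and H7 sits on N7, while C2 and O6 are the carbon and oxygen of the aldehyde. C2-H1 and O6-H7 form, N1-H1 and N7-H7 break, N1-N7 rises to a double bond and C2-O6 drops to a single bond.

What would such a double shift cost? The forecaster reasoned that H7 would pass from N7 to O6 along a comfortable cyclic path. It reasoned that H1 would have the harder road, a bent, hydride-like shift from N1 across the saturated carbon onto C2. Transfer to carbon was thought to be harder than transfer to oxygen, and the forecaster argued that the small ring would add to the cost. The forecaster judged that the new bonds would only offset the lost carbonyl double bond. No pull from the product side would then ease the barrier. N1-H1 should stretch well past its normal length at the saddle point, and N7-H7 should stretch less. With every changing bond partly made or partly broken, the transition state should sit roughly midway between the two ends.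

Each of these claims needs testing, and the terms of the test have to be fixed beforehand. Unless something else is named, an energy here is an electronic energy at M06-2X/def2-TZVP on geometries from B3LYP-D3(BJ)/def2-SVP in the gas phase, and a barrier is counted from the minimum at the reactant end of the path. How do the two ends of the path compare? The step carries a reaction energy in electronic energy between the minima at the two ends of the path at M06-2X/def2-TZVP//B3LYP-D3(BJ)/def2-SVP in the gas phase that comes to 5.9 kcal/mol. And how high is the pass between them? The calculation gives a barrier of 61.6 kcal/mol in electronic energy above the minimum at the reactant end of the path at M06-2X/def2-TZVP//B3LYP-D3(BJ)/def2-SVP in the gas phase. The blind forecast of 45.0 kcal/mol for the barrier in electronic energy above the minimum at the reactant end of the path at M06-2X/def2-TZVP//B3LYP-D3(BJ)/def2-SVP in the gas phase lies 16.6 kcal/mol under the calculated value.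

A barrier alone says nothing about the geometry at its top, so the bonds must be asked one at a time. How far has N1-H1 stretched? The optimised path has N1-H1 at 1.02 Å at the reactant end of the path and N1-H1 at 1.58 Å at the transition state. The forecast of 1.40 Å for N1-H1 is 0.18 Å shorter than the calculated value. The same question goes to the second breaking bond. Here the calculation has N7-H7 at 1.02 Å at the reactant end of the path and N7-H7 at 1.08 Å at the transition state. The forecast of 1.22 Å for N7-H7 is 0.14 Å longer than the calculated value.

What of the bonds being made? Computed values put C2-H1 at 1.33 Å beside C2-H1 at 1.11 Å at the product end of the path. For the oxygen, the pair is O6-H7 at 1.62 Å at the transition state and O6-H7 at 0.98 Å at the product end of the path.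

Distances leave open how much of each bond exists, and that calls for a measure of bonding. Charges are IAO charges and bond orders are Wiberg bond orders in the IAO basis, at B3LYP-D3(BJ)/def2-SVP. H1 is shared between N1-H1 with a bond order of 0.32 at the transition state and C2-H1 with a bond order of 0.54. H7 is shared between N7-H7 with a bond order of 0.73 and O6-H7 with a bond order of 0.16. The heavy atoms carry N1-N7 with a bond order of 1.41 and C2-O6 with a bond order of 1.38.

What happens to the charge on the aldehyde atoms? For C2 the calculation has a charge of 0.25 e on C2 at the reactant end of the path and a charge of 0.07 e on C2 at the transition state. For O6 it has a charge of -0.39 e on O6 at the reactant end of the path and a charge of -0.52 e on O6 at the transition state.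

In what sequence do the bonds move? Along the path the bonds change in one stage, and along the path N1-H1 and C2-H1 change together. Along the path N7-H7 lags behind N1-H1.

One question remains: how far along is each bond? N1-H1 has covered 66% of the way to its product bond order at the transition state, and C2-H1 has covered 58% of the way to its product bond order. N7-H7 has covered 22% of the way to its product bond order, and O6-H7 has covered 20% of the way to its product bond order. The four forming and breaking bonds have made 41% of their change in bond order on average, with a synchronicity of 0.67 at the transition state. The blind forecast that the transition state would be central holds: the saddle point is central.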